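In `COC/[CH:7]=[CH:4]\[CH:9]=[CH:6]/[CH:2]=[C:3]=O>>COC[C@H:7]1[CH:4]=[CH:9][CH:6]=[CH:2][C:3]1=O`, the one bond to be made is C3-C7, and the bonds to be given up are the double bonds C4-C7, C6-C9 and C3-C2, each of which drops to a single bond. As drawn, from left to right, this step is a six-electron ring closure of a dienylketene to a cyclohexa-2,4-dienone. No pair of atoms in the drawing parts company altogether. The molecule on the left is an open chain with a ketene unit at one end, where C3 carries one double bond to C2 and another to oxygen. At the opposite end of the conjugated stretch stands C7, which bears one hydrogen and a methoxymethyl group. C2-C6 and C4-C9 are drawn as single bonds in this chain, and each rises to a double bond. The molecule on the right is a six-membered carbocycle, whose ring runs C3, C7, C4, C9, C6, C2 and back to C3. In that ring, C3 is a ketone carbon, bonded to oxygen, C2 and C7. C7 now has four different partners, namely C3, C4, the hydrogen and the methoxymethyl group, and the product is drawn as a single configuration at this stereocentre. Reaction energies are differences between the reactant and the product, each at its lowest located minimum; the comparison is of electronic energies in the gas phase; one set of geometries, optimised at B3LYP-D3(BJ)/def2-SVP, serves both levels. This step's reaction energy is -24.7 kcal/mol at M06-2X/def2-TZVP and -26.9 kcal/mol at ωB97M-V/def2-TZVP; that is a shift of -2.2 kcal/mol. Over 127 counted steps of this class, the shift has a median of -2.3 kcal/mol, eight of ten from -3.1 kcal/mol to -1.8 kcal/mol; this step, one of those counted, lies inside that span. On a further step of the class, the estimate of the reaction energy at ωB97M-V/def2-TZVP is the value at M06-2X/def2-TZVP less 2.3 kcal/mol, give or take 0.8 kcal/mol (how far the span above reaches from its median); the margin tells how well the one level can stand in for the other in this class, not how accurate either is. Worked on this step, -24.7 kcal/mol less 2.3 kcal/mol makes -27.0 kcal/mol; the calculation at ωB97M-V/def2-TZVP has -26.9 kcal/mol; the difference, 0.1 kcal/mol, is inside the margin.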